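`CO[C:11]1=[CH:7][C@@H:5]2[C:9](=O)[O:6][C@H:1]1[C:4](C)=[C:10]2OC>>CO[c:11]1[cH:7][cH:5][c:10](OC)[c:4](C)[cH:1]1.O=[C:9]=[O:6]`

`CO[C:11]1=[CH:7][C@H:5]2[C:9](=O)[O:6][C@@H:1]1[C:4](C)=[C:10]2C(F)(F)F>>CO[c:11]1[cH:7][cH:5][c:10](C(F)(F)F)[c:4](C)[cH:1]1.O=[C:9]=[O:6]`

Each of the two reactions drawn here, read from left to right, is a retro-Diels-Alder loss of carbon dioxide from the bicyclic adduct of a 2-pyrone and an alkyne.

Both reactants share one skeleton: a bicyclic lactone whose bridgehead carbons, C1 and C5, each carry one hydrogen and are linked by three bridges of two atoms each. Any two of these bridges close a six-membered ring. One bridge is the lactone unit, with the carbonyl carbon C9 bonded to C5 and the ring oxygen O6 bonded to C1. Another is the carbon-carbon double bond between C7 and C11, with C7 on C5, C11 on C1 and a methoxy group on C11. The third is the carbon-carbon double bond between C4 and C10, with C4 on C1, C10 on C5 and a methyl group on C4. Two bonds break in both reactions, C5-C9 and C1-O6. No bond forms as drawn. C9, O6 and the carbonyl oxygen leave as carbon dioxide. The carbocycle that remains, C1, C4, C10, C5, C7 and C11 in sequence, is the benzene ring of the other product. One group differs between the two reactions: the group on C10, a methoxy group in the methoxy member and a trifluoromethyl group in the trifluoromethyl member. It stands next to a reacting atom: C10 belongs to neither breaking bond and is directly bonded to C5, an end of C5-C9. The benzene product of the methoxy member carries two methoxy groups and a methyl group; that of the trifluoromethyl member carries a trifluoromethyl group, a methoxy group and a methyl group.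

The numbers compared are electronic energies at B3LYP-D3(BJ)/def2-SVP; no lower barrier is named where the two lie within 1.0 kcal/mol; either member's barrier starts from the reactant at its lowest located minimum; both media use one set of geometries, optimised in the gas phase. In the gas phase the calculation gives 12.6 kcal/mol for the methoxy member and 19.1 kcal/mol for the trifluoromethyl member, a gap of 6.5 kcal/mol with the methoxy member as the lower. The barriers in a conductor-like polarizable continuum model of acetonitrile are 10.9 kcal/mol for the methoxy member and 18.2 kcal/mol for the trifluoromethyl member; the gap is 7.3 kcal/mol, and the lower barrier is the methoxy member's. From the gas phase to the conductor-like model of acetonitrile the methoxy member's barrier moves by -1.7 kcal/mol and the trifluoromethyl member's by -0.9 kcal/mol; with its sign, as the trifluoromethyl member's barrier less the methoxy member's, the gap reads +6.5 kcal/mol and then +7.3 kcal/mol: a move of 0.8 kcal/mol. With 329 pairs of 247 reactions of this class counted, a single barrier moves by a median of 1.0 kcal/mol, the gap of a pair by a median of 0.4 kcal/mol, signs left aside; eight of ten gaps stay within 0.7 kcal/mol; the order that is called in the gas phase, in 129 pairs, stands in the conductor-like model of acetonitrile in 109, is turned round in none and is too close to call in 20; the class's count takes in this pair too. If a further pair of this class is in question, the gap in the conductor-like model of acetonitrile is estimated as the gap in the gas phase, plus or minus 0.7 kcal/mol in eight cases of ten; against a gap's 0.4 kcal/mol, a barrier's own median move is 1.0 kcal/mol: twice as much or more; none of these numbers says how accurate the continuum model is. This pair's own move of the gap, 0.8 kcal/mol, lies beyond the 0.7 kcal/mol that covers eight cases of ten; the methoxy member has the lower barrier in the gas phase and in the conductor-like model of acetonitrile alike: the order holds.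

How often such an estimate holds was counted on some computed cases of the class; for further cases it may hold less often.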